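We start at the reactant end of the path, with two separate molecules on the board: the azide `COC[N:1]=[N+:3]=[N-:9]` and the alkene `CCO[C:8](C)=[CH2:4]`. In the azide, the chain of three nitrogens runs N1, N3, N9. N1 carries the methoxymethyl group, N3 is the central atom with the formal plus charge, and N9 is the terminal atom with the formal minus charge. In the alkene, C8 carries an ethoxy group and a methyl group, and C4 is the methylene end. The whole step, drawn with its labels, is `COC[N:1]=[N+:3]=[N-:9].CCO[C:8](C)=[CH2:4]>>CCO[C@:8]1(C)[N:1](COC)[N:3]=[N:9][CH2:4]1`. As drawn, from left to right, this step is a 1,3-dipolar cycloaddition of an azide to an alkene.

Let us read across the arrow. The drawn product has a ring of five atoms. Two bonds form, N1-C8 and N9-C4. N1-N3 drops to a single bond, and C8-C4 drops to a single bond. The methoxymethyl group stays on N1, the ethoxy and methyl groups stay on C8, and C4 becomes the ring methylene between C8 and N9.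

We need two conventions for the numbers. Bond orders are Wiberg bond orders in the IAO basis. The setting, unless another is named: electronic energy, B3LYP-D3(BJ)/def2-SVP, the gas phase, with a barrier measured from the complex of the two partners.

We look at the pair N1 and C8 and the pair N9 and C4. At 3% of the stretch of the path in which the bonds change, the electronic energy at B3LYP-D3(BJ)/def2-SVP in the gas phase is 12.1 kcal/mol above the complex of the two partners, with N1-C8 at 2.58 Å (bond order 0.05), N9-C4 at 2.51 Å (0.07).

How high does the path go? The calculation finds a 20.7 kcal/mol barrier in electronic energy above the complex of the two partners at B3LYP-D3(BJ)/def2-SVP in the gas phase. Beside it stands a 25.8 kcal/mol barrier in electronic energy above the complex of the two partners at ωB97M-V/def2-TZVP//B3LYP-D3(BJ)/def2-SVP in the gas phase.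

Where does the transition state lie? The transition state comes at 38% of the stretch of the path in which the bonds change. How far have the two forming bonds come there? At the transition state the two forming bonds stand, on average, at 35% of their change in bond order; under 40% counts as early and over 60% as late, so it is early; the per cent of the stretch measures something else, the place on the way. Which of the two new bonds has come further? N9-C4 is further along than N1-C8 at the transition state.

And do N9-C4 and N1-C8 change together, or one after the other? Along the path N9-C4 changes before N1-C8. At what place on the path does each reach the middle of its change? N9-C4 has made half of its change by 41% of the stretch of the path in which the bonds change, and N1-C8 has made half of its change by 64% of that stretch. The path runs in one stage.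

Then we look again at N1-C8 and N9-C4. At 97% of the stretch of the path in which the bonds change, the electronic energy at B3LYP-D3(BJ)/def2-SVP in the gas phase is 7.3 kcal/mol below the complex of the two partners, with N1-C8 at 1.65 Å (bond order 0.82), N9-C4 at 1.48 Å (0.99). The point at 97% of that stretch is not the path's end: its energy stands 10.4 kcal/mol above the minimum at the product end of the path. For the whole step we have a reaction energy that comes to -17.7 kcal/mol in electronic energy between the minima at the two ends of the path at B3LYP-D3(BJ)/def2-SVP in the gas phase.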